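Read the drawing for what sits on the reacting atoms: `c1n[cH:3][n:5][n:4][cH:9]1.C[C:2]#[C:7]Br>>C[c:2]1[cH:3]nc[cH:9][c:7]1Br.[N:4]#[N:5]`. On the ring, C3 and C9 each carry one hydrogen and no other group. C3 stands between N5 and the unlabelled ring nitrogen, C9 between N4 and an unlabelled ring carbon, and N4 and N5 are bonded to each other. On the alkyne, C2 carries the methyl group and C7 carries the bromine. The bromine-bearing C7 bonds to C9 and the methyl-bearing C2 bonds to C3. So C9-C7 and C3-C2 are the two new bonds, while C9-N4 and N5-C3 break and N4 and N5 leave as dinitrogen. The drawn product carries the methyl group and the bromine on neighbouring ring atoms, and C3 and C9 keep their hydrogens.

As drawn, from left to right, this step is a Diels-Alder reaction of a triazine or pyridazine with an alkyne in which dinitrogen leaves in the same kinetic step. From the saddle point the path followed at this level leads down to the aromatic ring and dinitrogen and passes the bicyclic adduct's geometry without stopping at a minimum.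

What the drawing leaves open is the height of the barrier and the order in which those bonds change. Before any energy, a word on how to read them: unless the sentence names something else, read every energy as electronic energy at B3LYP-D3(BJ)/def2-SVP in the gas phase and every barrier as measured from the complex of the two partners. For the bonds, bond orders are Wiberg bond orders in the IAO basis.

Look at C9-C7 and C3-C2, and at C9-N4 and N5-C3 in the ring. In the calculation, 1% of the way along the stretch of the path in which the bonds change, the electronic energy at B3LYP-D3(BJ)/def2-SVP in the gas phase lies 20.1 kcal/mol above the complex of the two partners; C9-C7 measures 2.52 Å (bond order 0.09), C3-C2 measures 2.54 Å (0.08), C9-N4 measures 1.34 Å (1.43), N5-C3 measures 1.34 Å (1.40).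

Where does the transition state lie on that stretch? 14% of the stretch of the path in which the bonds change lies before the transition state. How far have the four bonds come there? Early or late is judged here by the bond orders: on average the four forming and breaking bonds have come 19% of their way at the transition state (early under 40%, late over 60%), which makes it early; the place on the way, in per cent of the stretch, is a second measure. How high is that saddle point? The computed answer is a barrier that comes to 27.8 kcal/mol above the complex of the two partners, in electronic energy at B3LYP-D3(BJ)/def2-SVP in the gas phase. Beside it stands a barrier that comes to 29.7 kcal/mol above the complex of the two partners, in electronic energy at ωB97M-V/def2-TZVP//B3LYP-D3(BJ)/def2-SVP in the gas phase. Which of the two new bonds has come further there? At the transition state, C9-C7 and C3-C2 are about equally far along.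

Do the bonds change together or one after the other? Along the path C9-C7 and C3-C2 change together, and along the path C9-N4 and N5-C3 change together. Do the ring bonds that break keep pace with the new ones? Along the path C9-N4 lags behind C9-C7, and along the path N5-C3 lags behind C3-C2. The path runs in two stages through a single transition state, with no minimum between them.

Now take C9-N4 and N5-C3, the ring bonds that break, and read them beside C9-C7 and C3-C2. 75% of the way along the stretch of the path in which the bonds change, the electronic energy at B3LYP-D3(BJ)/def2-SVP in the gas phase lies 29.4 kcal/mol below the complex of the two partners; C9-C7 measures 1.47 Å (bond order 1.11), C3-C2 measures 1.48 Å (1.07), C9-N4 measures 1.78 Å (0.60), N5-C3 measures 1.76 Å (0.61). At 75% of that stretch the path is not yet at its end: the energy there lies 70.0 kcal/mol above the minimum at the product end of the path. The calculation gives a -99.4 kcal/mol reaction energy between the minima at the two ends of the path, in electronic energy at B3LYP-D3(BJ)/def2-SVP in the gas phase.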